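Which bonds have to be made and broken when a carbodiimide meets acetic acid in `CCN=[C:3]=[N:4]C.C[C:7](=[O:6])[OH:5]>>CC/N=[C:3](/[NH:4]C)[O:6][C:7](C)=[O:5]`?

N4-H5 and C3-O6 are the two bonds to make, and O5-H5 is the one bond to break. As drawn, from left to right, this step is an addition of a carboxylic acid to a carbodiimide over a ring of six, giving the O-acylisourea.

On the left stand two molecules. The carbodiimide is `CCN=[C:3]=[N:4]C`: its central carbon C3 has a double bond to N4, which bears a methyl group, and a second double bond to a nitrogen bearing an ethyl group. The acid is `C[C:7](=[O:6])[OH:5]`: C7 carries a methyl group, a double bond to O6 and a single bond to O5, and O5 holds H5. On the right stands one molecule, `CC/N=[C:3](/[NH:4]C)[O:6][C:7](C)=[O:5]`. H5 passes from O5 to N4, and N4 then carries the methyl group, the former H5 and C3. N4-C3 drops to a single bond. C3 now has three neighbours: N4, O6 and the nitrogen bearing the ethyl group, to which it has a double bond. O6-C7 drops to a single bond. C7-O5 rises to a double bond. The carbonyl oxygen of the acid is the atom bound to C3, and its hydroxyl oxygen ends as the carbonyl oxygen of the acetyl group.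

Reaction energies are differences between the separate, relaxed molecules of the two sides; all energies are electronic energies in the gas phase; the two levels differ in how the energy is computed, not in the structures: the geometries are those of B3LYP-D3(BJ)/def2-SVP. The reaction energy of this step is -17.5 kcal/mol at M06-2X/def2-TZVP, -18.5 kcal/mol at ωB97M-V/def2-TZVP; that is a shift of -1.0 kcal/mol. Over 49 counted steps of this class, the median shift is -1.0 kcal/mol, with eight of ten between -1.3 kcal/mol and -0.8 kcal/mol; this step is among those counted and lies inside that span. As to a further step of the class, take 1.0 kcal/mol off the value at M06-2X/def2-TZVP, and the result estimates that step's reaction energy at ωB97M-V/def2-TZVP, give or take 0.3 kcal/mol (how far that span reaches from its median); the margin is on the shift between the two levels alone, not on how accurate either level is. On this step -17.5 kcal/mol less 1.0 kcal/mol gives -18.5 kcal/mol, which is the value computed at ωB97M-V/def2-TZVP to the tenth.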